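We take our time with this one and begin with what stands on the reacting atoms of `O=c1o[cH:4][cH:2][cH:8][cH:9]1` and `CO/[CH:6]=[CH:3]/[N+](=O)[O-]`. In the six-membered ring, C9 stands next to the carbonyl carbon and C4 stands next to the ring oxygen. In the open-chain partner, C6 carries a methoxy group and C3 carries a nitro group. The right side of the board reads `CO[C@H:6]1[C@@H:9]2C(=O)O[C@@H:4]([CH:2]=[CH:8]2)[C@@H:3]1[N+](=O)[O-]`.

The step drawn here, read from left to right, is a Diels-Alder reaction of a 2-pyrone with an alkene.

Two bonds form, C9-C6 and C4-C3. C6-C3 drops to a single bond. In the ring, C9-C8 drops to a single bond, C2-C4 drops to a single bond, and C8-C2 rises to a double bond. In the product, C9 and C4 are the bridgeheads. One bridge is the carbonyl carbon with the ring oxygen, one is C2 with C8, and one is C6 with C3.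

How high is the saddle point that connects these two sides? What number does each level put on that height, and what number on the reaction energy? The saddle point and the minima on both sides are optimised at B3LYP-D3(BJ)/def2-SVP in gas phase, and every other level here is a single point on those geometries. Energies are given in electronic energy at B3LYP-D3(BJ)/def2-SVP in the gas phase and a barrier is counted from the separated molecules, unless something else is named.

For this saddle point, the calculation gives a 19.0 kcal/mol barrier at B3LYP-D3(BJ)/def2-SVP in the gas phase, in electronic energy, above the separated molecules. The first single point brings us to a 29.9 kcal/mol barrier at B3LYP/6-31G(d)//B3LYP-D3(BJ)/def2-SVP in the gas phase, in electronic energy, above the separated molecules. The next one yields a 21.9 kcal/mol barrier at ωB97X-D/def2-SVP//B3LYP-D3(BJ)/def2-SVP in the gas phase, in electronic energy, above the separated molecules. The last one, with the same functional and another basis set, comes to a 26.8 kcal/mol barrier at ωB97X-D/def2-TZVP//B3LYP-D3(BJ)/def2-SVP in the gas phase, in electronic energy, above the separated molecules.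

Now the other end of the path, the bicyclic product against the two starting molecules. Here we write down a reaction energy of -18.5 kcal/mol at B3LYP-D3(BJ)/def2-SVP in the gas phase, in electronic energy, between the separate, relaxed molecules of the two sides. The first single point has a reaction energy of -8.9 kcal/mol at B3LYP/6-31G(d)//B3LYP-D3(BJ)/def2-SVP in the gas phase, in electronic energy, between the separate, relaxed molecules of the two sides. Next comes a reaction energy of -26.3 kcal/mol at ωB97X-D/def2-SVP//B3LYP-D3(BJ)/def2-SVP in the gas phase, in electronic energy, between the separate, relaxed molecules of the two sides. The list closes with a reaction energy of -19.6 kcal/mol at ωB97X-D/def2-TZVP//B3LYP-D3(BJ)/def2-SVP in the gas phase, in electronic energy, between the separate, relaxed molecules of the two sides.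

We go back to the barriers and set each one beside the value at the level of the geometry, in the same order as before. From B3LYP-D3(BJ)/def2-SVP to B3LYP/6-31G(d)//B3LYP-D3(BJ)/def2-SVP the barrier, counted from the separated molecules, rises by 10.9 kcal/mol; both barriers are in electronic energy in the gas phase. Taking the next level, from B3LYP-D3(BJ)/def2-SVP to ωB97X-D/def2-SVP//B3LYP-D3(BJ)/def2-SVP the barrier, counted from the separated molecules, rises by 2.9 kcal/mol; both barriers are in electronic energy in the gas phase. For the last single point, from B3LYP-D3(BJ)/def2-SVP to ωB97X-D/def2-TZVP//B3LYP-D3(BJ)/def2-SVP the barrier, counted from the separated molecules, rises by 7.8 kcal/mol; both barriers are in electronic energy in the gas phase.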